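`C/[N:8]=[N+:7](\C)[N-:3]C(=O)C(F)(F)F.C[C:6]#[CH:5]>>C[N:8]1[N:7](C)[N:3](C(=O)C(F)(F)F)[C:6](C)=[CH:5]1`

`C/[N:8]=[N+:7](\C)[N-:3]C(=O)C(F)(F)F.FC(F)[C:6]#[CH:5]>>C[N:8]1[N:7](C)[N:3](C(=O)C(F)(F)F)[C:6](C(F)F)=[CH:5]1`

Read from left to right, both reactions drawn here are of one class: each is a 1,3-dipolar cycloaddition of an azimine to an alkyne.

The single change between the two drawings is on the alkyne: the methyl member carries a methyl group on C6, and the difluoromethyl member carries a difluoromethyl group there, with two fluorines in place of two of the methyl hydrogens. The other partner is the same molecule in both reactions, an overall neutral open chain of three nitrogens, N8, N7 and N3. N8 carries a methyl group and is double-bonded to N7. N7 carries a methyl group and the formal positive charge. N3 carries the formal negative charge and a trifluoroacetyl group. The alkyne is propyne in the methyl member and its difluoromethyl analogue in the difluoromethyl member. In each alkyne, C5 is the end carbon with the hydrogen on it, and C6 is the inner carbon.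

The bond changes are the same for both reactions. Two bonds form, N8-C5 and N3-C6, and no bond breaks. N8-N7 drops to a single bond, and C5-C6 goes from a triple bond to a double bond. The changed group sits directly on C6, an atom that takes on a new bond. The products are five-membered rings of N8, N7, N3, C6 and C5, with the formal charges gone. Each ring has methyl groups on N8 and N7, the trifluoroacetyl group on N3 and a hydrogen on C5. C6 holds the methyl group in the methyl member's product and the difluoromethyl group in the difluoromethyl member's product.

One set of geometries, from B3LYP-D3(BJ)/def2-SVP, serves both levels; for either member a barrier is the height above the separated molecules; the numbers compared are electronic energies in the gas phase; which barrier is the lower is said only for gaps over 1.0 kcal/mol.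

At B3LYP-D3(BJ)/def2-SVP the calculation gives 6.0 kcal/mol for the methyl member and 2.2 kcal/mol for the difluoromethyl member: the two lie 3.8 kcal/mol apart, and the difluoromethyl member has the lower barrier.

For the methyl member the barrier at B3LYP-D3(BJ)/def2-TZVP is 12.0 kcal/mol, for the difluoromethyl member it is 8.5 kcal/mol: the two lie 3.5 kcal/mol apart, and the difluoromethyl member has the lower barrier.

With the change of level the methyl member's barrier moves by +6.0 kcal/mol and the difluoromethyl member's by +6.3 kcal/mol; with its sign, as the difluoromethyl member's barrier less the methyl member's, the gap reads -3.8 kcal/mol and then -3.5 kcal/mol: a move of 0.3 kcal/mol.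

Taking the counted pairs of the class together, 532 pairs of 359 reactions, by size, the median move is 5.1 kcal/mol for a barrier and 0.6 kcal/mol for a gap, and eight gaps of ten move by 1.4 kcal/mol or less; the order that is called at B3LYP-D3(BJ)/def2-SVP, in 355 pairs, stands at B3LYP-D3(BJ)/def2-TZVP in 311, is turned round in none and is too close to call in 44; this pair is among those counted.

As for a further pair of this class, the gap at B3LYP-D3(BJ)/def2-TZVP is estimated as the gap at B3LYP-D3(BJ)/def2-SVP, plus or minus 1.4 kcal/mol in eight cases of ten; against a gap's 0.6 kcal/mol, a barrier's own median move is 5.1 kcal/mol: twice as much or more; how true either level is lies outside these numbers.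

The gap of this pair moves by 0.3 kcal/mol, which lies within the 1.4 kcal/mol of eight in ten; the difluoromethyl member has the lower barrier at B3LYP-D3(BJ)/def2-SVP and at B3LYP-D3(BJ)/def2-TZVP alike: the order holds.

How often such an estimate holds was counted on some computed cases of the class; for further cases it may hold less often.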